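How high is the climb in `CCC[C:1]#[N+:8][CH-:4][C:9](C)=[O:5]>>CCC[c:1]1[n:8][cH:4][c:9](C)[o:5]1`?

As drawn, from left to right, this step is a ring closure of a C-acyl nitrile ylide to an oxazole.

Which bonds have to change? The open chain runs C1, N8, C4, C9, O5. C1 carries the propyl group and C9 the methyl group, and the formal charges stand on N8, plus, and C4, minus. Only one bond forms, C1-O5, and none breaks. The product `CCC[c:1]1[n:8][cH:4][c:9](C)[o:5]1` has a five-membered ring. Along the way C9-O5 drops to a single bond and C4-C9 rises to a double bond, while C1-N8, drawn triple in the reactant, is drawn double in the ring.

How far apart are the two ends of the new bond at the transition state? The optimised structure has C1-O5 measuring 2.51 Å at the transition state. Next comes C1-O5 measuring 1.36 Å at the product end of the path.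

How far has that bond come in electronic terms? Here by bond order is meant the Wiberg bond order in the IAO basis, by charge the IAO charge, at B3LYP-D3(BJ)/def2-SVP. The saddle point shows C1-O5 with a bond order of 0.18 at the transition state. C1-O5 has made 10% of its change in bond order.

And the three bonds of the chain that must reorganise? They stand at C1-N8 with a bond order of 2.22, C9-O5 with a bond order of 1.60 and C4-C9 with a bond order of 1.24.

Where between reactant and product does this structure lie? The saddle point is early.

What do the two atoms of the new bond carry on the way there? C1 has 0.08 e on C1 at the reactant end of the path and 0.17 e on C1 at the transition state. O5 has -0.48 e on O5 at the reactant end of the path and -0.50 e on O5 at the transition state.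

Now the climb itself. In what follows, energies are given in electronic energy with zero-point energy at ωB97M-V/def2-TZVP//B3LYP-D3(BJ)/def2-SVP in the gas phase, unless something else is named, and a barrier is counted from the minimum at the reactant end of the path. The calculation finds a 1.2 kcal/mol barrier in electronic energy with zero-point energy above the minimum at the reactant end of the path at ωB97M-V/def2-TZVP//B3LYP-D3(BJ)/def2-SVP in the gas phase.

Where does the step end? The ring closure comes out with a -44.2 kcal/mol reaction energy in electronic energy with zero-point energy between the minima at the two ends of the path at ωB97M-V/def2-TZVP//B3LYP-D3(BJ)/def2-SVP in the gas phase.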